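For `Cc1ccc(-c2ccc(-[c:1]3[n:4][n:9][n:5](C)[n:7]3)o2)cc1>>Cc1ccc(-c2ccc([C:1]#[N+:7][N-:5]C)o2)cc1.[N:4]#[N:9]`, with C1-N4 and N5-N9 as the bonds to be broken, how large is the barrier, and what margin belongs on a further step of this class?

The step drawn here, read from left to right, is a loss of dinitrogen from a 2,5-disubstituted tetrazole to a nitrile imine.

The reactant is a chain of three linked rings. Its tetrazole ring has five atoms, running C1, N4, N9, N5, N7, and N7 closes back onto C1. C1 is the one carbon of that ring and bears a furan ring, attached through a furan carbon next to the furan oxygen. The other carbon next to that oxygen bears a phenyl ring, which has a methyl group para to the furan. N5 stands between N9 and N7 and bears a methyl group, while N4, N9 and N7 carry no substituent. Drawn with localised bonds, the ring has C1-N7 and N4-N9 as double bonds, and C1-N4 and N5-N9 are single bonds. These two bonds share no atom, and cutting both takes N4 and N9 out of the ring as one unit. No pair of atoms that stands apart in the reactant is joined in the products. One product is dinitrogen, in which N4-N9 is a triple bond. The other is an open chain in which C1-N7 is a triple bond, N7 carries a formal positive charge and bears N5, and N5 carries a formal negative charge and bears the methyl group.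

In this class one molecule passes through the saddle point; its barriers here are measured from the minimum at the reactant end of the path, at B3LYP-D3(BJ)/def2-SVP, on that level's own geometries and harmonic frequencies, the gas ideal at 1 atm, 298.15 K. Zero-point energy, thermal enthalpy and entropy all change on the way up; the first two changes, and minus the temperature times the third, make the electronic barrier a free energy of activation. This step's barrier goes from 43.4 kcal/mol in electronic energy to 38.7 kcal/mol in free energy: by -4.7 kcal/mol. Taken alone the entropy term amounts to -1.6 kcal/mol; with one molecule, translation is kept and rotation nearly so, and what changes is vibration. 61 steps counted for the class: a median correction of -4.3 kcal/mol, four in five between -4.9 kcal/mol and -3.9 kcal/mol; this step's correction lies inside that range. With only the electronic barrier of a further step in hand: take off 4.3 kcal/mol, keep 0.6 kcal/mol as margin; at least four of five counted steps lay inside. Tried on this step: 43.4 kcal/mol with 4.3 kcal/mol taken off comes to 39.1 kcal/mol; the calculation gives 38.7 kcal/mol: 0.4 kcal/mol off, inside the margin.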